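`C/[CH:7]=[C:3](C)\[CH:6]=[C:5](/C)O`

The bonds at stake are C5-C7, C5-C6, C3-C6 and C3-C7, in the reaction `C/[CH:7]=[C:3](C)\[CH:6]=[C:5](/C)O>>C[CH:7]1[C:3](C)=[CH:6][C:5]1(C)O`. What changes in this step is this: a carbon-carbon bond forms, a carbon-carbon single bond becomes a double bond and two carbon-carbon double bonds become single bonds; the class of this step holds steps that start from one molecule, taken from a public data set and computed anew, that share one pattern of such changes with it. For the class it counts which bonds change and which of them share an atom, nothing else in the molecule; no member has more than 10 non-hydrogen atoms. The reactant is an open-chain conjugated dienol, in which C7, C3, C6 and C5 stand in a row of four carbons, with double bonds at C3-C7 and C5-C6 and a single bond at C3-C6 between them. C7, one end of the row, carries a hydrogen and a methyl group, and its neighbour C3 carries a methyl group. C6 carries a hydrogen. C5, the other end, carries a methyl group and the hydroxyl group of the enol. C7 and C5 share no bond in the reactant. In the step, C5-C7 forms between these two ends, C3-C7 drops to a single bond, C5-C6 drops to a single bond, and C3-C6 rises to a double bond. At the saddle point the reacting atoms form a ring of four atoms. The product is a cyclobutene and a tertiary alcohol: in its new four-membered ring, C5 bears a methyl group and the hydroxyl group, C7 a hydrogen and a methyl group, C3 a methyl group and C6 a hydrogen. Counted from the minimum at the reactant end of the path: electronic energies, gas phase, geometries from B3LYP-D3(BJ)/def2-SVP throughout. -1.9 kcal/mol: by so much this step's barrier moves from M06-2X/def2-TZVP, 45.5 kcal/mol, to ωB97M-V/def2-TZVP, 43.6 kcal/mol. That move has a median of -1.5 kcal/mol in its class (388 steps computed alike) and runs from -1.9 kcal/mol to -1.1 kcal/mol in eight of ten: this step lies at the lower edge of that span. What carries over to a next step computed alike is the barrier at M06-2X/def2-TZVP plus the class's median, with an allowance of 0.4 kcal/mol, as an estimate of the barrier at ωB97M-V/def2-TZVP: it held in eight of ten or more of these steps. This step's own barriers, 45.5 kcal/mol at M06-2X/def2-TZVP and 43.6 kcal/mol at ωB97M-V/def2-TZVP, differ by 1.9 kcal/mol; adding the median gives 44.0 kcal/mol and leaves 0.4 kcal/mol: within the allowance. This step is one of the 388 steps counted.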